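I start with the drawing. The 4-fluorophenyl member reacts as `Fc1ccc([C+]([CH:3]=[CH2:2])[CH:8]=[CH2:7])cc1>>Fc1ccc(C2=[CH:8][CH2:7][CH2:2][CH+:3]2)cc1`, and the 3-chlorophenyl member reacts as `Clc1cccc([C+]([CH:3]=[CH2:2])[CH:8]=[CH2:7])c1>>Clc1cccc(C2=[CH:8][CH2:7][CH2:2][CH+:3]2)c1`. One carbon carries the formal positive charge. It has no label. Three groups sit on it: an aryl ring and two alkene arms. C3 and C2 make up one arm. C8 and C7 make up the other. C2 and C7 are the methylene ends.

Now the bonds. C2-C7 forms. The two arms are joined at their ends, so a ring closes. C2-C3 drops to a single bond. C8-C7 drops to a single bond. The bond between C8 and the unlabelled carbon that bears the aryl ring rises to a double bond. The product as drawn has a five-membered carbon ring with the aryl group attached. In that product the formal positive charge stands on C3.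

Next, the one change. Everything in the arms is identical in the two members. The difference lies on the aryl ring. One member has fluorine para to the cationic carbon. The other has chlorine meta to it. The halogen stands on no atom that gains a bond, and next to none. It is separated from the new bond by the aryl ring and the cationic carbon.

So I have three questions. What happens to the barrier? What does each transition state look like? Where does each member end up?

Barrier comes now, and with it the energy convention. The level is ωB97M-V/def2-TZVP//B3LYP-D3(BJ)/def2-SVP in the gas phase, the energies are given in electronic energy and a barrier is counted from the reactant at its lowest located minimum, unless something else is named. In the calculation, going from the 4-fluorophenyl member to the 3-chlorophenyl member lowers the barrier in electronic energy above the reactant at its lowest located minimum at ωB97M-V/def2-TZVP//B3LYP-D3(BJ)/def2-SVP in the gas phase by 1.9 kcal/mol, from 12.4 kcal/mol to 10.5 kcal/mol.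

I turn to the transition states. I fix my terms before reading anything about bonds or atoms. By bond order is meant the Wiberg bond order in the IAO basis, by charge the IAO charge, at B3LYP-D3(BJ)/def2-SVP. I place each member on its path, one at a time. The transition state of the 4-fluorophenyl member is central. For the other member, the transition state of the 3-chlorophenyl member is early.

Now the new bond. How long is C2-C7 at each saddle point? What charge sits on each of its two ends? I compare the members directly. The two members are about the same in the C2-C7 distance, the charge on C2 and the charge on C7, all at the transition state. I write that down as the finding for this bond and its two atoms.

I go on to the end of the step. Each member closes to its ring cation. Where does each one land relative to its reactant? The computed values answer that: the reaction energy in electronic energy between the reactant and the product, each at its lowest located minimum at ωB97M-V/def2-TZVP//B3LYP-D3(BJ)/def2-SVP in the gas phase for the 3-chlorophenyl member, -15.0 kcal/mol, is lower than that for the 4-fluorophenyl member, -12.3 kcal/mol.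

One check remains, on the two barriers. The barrier in electronic energy above the reactant at its lowest located minimum at B3LYP-D3(BJ)/def2-SVP in the gas phase for the 3-chlorophenyl member, 13.1 kcal/mol, is lower than that for the 4-fluorophenyl member, 14.9 kcal/mol.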